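The forecaster had the two drawn structures, the list of bonds that change, and the name of the method. It had no energy, no distance and no bond order. The starting material is `N[C:9](=O)[CH:7](N)/[C:4](N)=[N:8]\O`. In it C7 is a saturated carbon that carries an amino group, a hydrogen and the carbamoyl carbon C9. Next to C7 stands C4, which bears a second amino group and is doubly bonded to N8, and N8 carries a hydroxyl group. In `N[C:9](=O)[N:8](O)/[C:4](N)=[CH:7]/N` the carbamoyl group has moved over. C9-N8 forms, C7-C9 breaks, C7-C4 rises to a double bond, and C4-N8 drops to a single bond. The reacting atoms C9, C7, C4 and N8 form a ring of four atoms at the transition state.

The forecaster pictured the lone pair of N8 attacking the carbonyl carbon C9 while the bond from C7 to C9 stretched. It reasoned that the electrons of that bond would fold back toward C4. The forecaster thought that the oxygen and nitrogen on C9 would take up charge building there, and that the amino groups on C7 and C4 would help as well. Even so, it expected a costly step, and it argued that a carbon migrating through so small a ring should get little assistance. The forecaster judged the two ends of the step to be close in stability, so it expected a transition state near the middle of the path. Both partial bonds should then be stretched to a like degree, and the forming one was expected to be slightly the shorter.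

Now to the geometry of the saddle point. The new bond to nitrogen comes out with a C9-N8 distance of 2.12 Å at the transition state, against a C9-N8 distance of 1.40 Å at the product end of the path. The blind forecast of 1.95 Å for C9-N8 at the transition state was 0.17 Å too short. The bond that lets the carbamoyl group go starts with a C7-C9 distance of 1.55 Å at the reactant end of the path, and the optimised saddle point has a C7-C9 distance of 2.19 Å at the transition state. On this second distance, the forecast of 2.00 Å for C7-C9 was 0.19 Å too short.

How far has each bond come at that point? A word on the measure: bond orders are Wiberg bond orders in the IAO basis and charges are IAO charges, at B3LYP-D3(BJ)/def2-SVP. The calculation finds C9-N8 with a bond order of 0.31 at the transition state and C7-C9 with a bond order of 0.29. Counted as progress, C9-N8 has covered 27% of the way to its product bond order, while C7-C9 has covered 69% of the way to its product bond order. On average the two forming and breaking bonds stand at 48% of their change in bond order. As for where the saddle point lies on the path, the blind forecast that the transition state would be central holds: this is a central transition state.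

That leaves the height of the climb. The convention is this: unless something else is named, an energy here is an electronic energy at ωB97M-V/def2-TZVP on geometries from B3LYP-D3(BJ)/def2-SVP in the gas phase, and a barrier is counted from the minimum at the reactant end of the path. From one end to the other the step has a reaction energy of 13.2 kcal/mol in electronic energy between the minima at the two ends of the path at ωB97M-V/def2-TZVP//B3LYP-D3(BJ)/def2-SVP in the gas phase. At this level the step is more uphill than the forecaster expected when it judged the two ends close in stability. Two other functionals were tried on the same geometries, and they yield a barrier of 75.5 kcal/mol in electronic energy above the minimum at the reactant end of the path at B3LYP-D3(BJ)/def2-SVP in the gas phase and a barrier of 78.0 kcal/mol in electronic energy above the minimum at the reactant end of the path at M06-2X/def2-TZVP//B3LYP-D3(BJ)/def2-SVP in the gas phase. The reference method returns a barrier of 78.9 kcal/mol in electronic energy above the minimum at the reactant end of the path at ωB97M-V/def2-TZVP//B3LYP-D3(BJ)/def2-SVP in the gas phase. The blind forecast of 45.0 kcal/mol for the barrier in electronic energy above the minimum at the reactant end of the path at ωB97M-V/def2-TZVP//B3LYP-D3(BJ)/def2-SVP in the gas phase was 33.9 kcal/mol too low.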